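Which atoms take part in this step, and what is attached to each of them?

Start from the drawing: `N#CC[C:8](CC#N)=[C:6]=O.C[C:5]#[CH:7]>>C[C:5]1=[CH:7][C:6](=O)[C:8]1(CC#N)CC#N`. C8 of the ketene carries two cyanomethyl groups, and C6 next to it carries the oxygen. In the alkyne, C5 carries a methyl group and C7 carries one hydrogen.

The step drawn here, read from left to right, is a [2+2] cycloaddition of a ketene with an alkyne to a cyclobutenone.

Left of the arrow stand two molecules: the ketene `N#CC[C:8](=[C:6]=O)CC#N`, in which C8 is double-bonded to C6 and C6 to the oxygen, and propyne `[CH:7]#[C:5]C`, with its triple bond between C5 and C7. Right of the arrow stands one molecule, the cyclobutenone `C[C:5]1=[CH:7][C:6](=O)[C:8]1(CC#N)CC#N`, whose four-membered ring runs C5, C7, C6, C8. Two bonds are new on this side: C8-C5 forms, and C6-C7 forms. No bond between these atoms is gone outright: C8-C6 drops to a single bond, and C7-C5, triple on the left, is a double bond in the ring. C8 now has four carbon neighbours: C5, C6 and the methylene carbons of its two cyanomethyl groups.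

Both levels are run on one set of geometries, from B3LYP-D3(BJ)/def2-SVP; the energies are electronic, in the gas phase; by reaction energy is meant the difference between the separate, relaxed molecules of the two sides. This step's reaction energy reads -50.2 kcal/mol at B3LYP-D3(BJ)/def2-SVP and -43.3 kcal/mol at B3LYP-D3(BJ)/def2-TZVP; that is a shift of +6.9 kcal/mol. For this class (76 counted steps), the shift has a median of +7.1 kcal/mol, eight of ten from +5.9 kcal/mol to +8.0 kcal/mol; this step, one of those counted, lies inside that span. For a further step of this class, add 7.1 kcal/mol to its reaction energy at B3LYP-D3(BJ)/def2-SVP to estimate the one at B3LYP-D3(BJ)/def2-TZVP, with a margin of 1.2 kcal/mol (how far the span above reaches from its median); the margin is on the shift between the two levels alone, not on how accurate either level is. This step by the rule: -50.2 kcal/mol plus 7.1 kcal/mol comes to -43.1 kcal/mol; the value computed at B3LYP-D3(BJ)/def2-TZVP is -43.3 kcal/mol, 0.2 kcal/mol away, inside the margin.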